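Start with the drawn molecule `CC(=O)N(C)[C:8]1=[C:1](C(F)(F)F)[N:2](C)[C:9](=[O:6])[C:7]1=O`. Its ring has five atoms. A methyl group sits on N2, a trifluoromethyl group on C1, and carbonyl oxygens on C9 and C7, while an acetyl(methyl)amino group stands on C8. The second member, `CCOC(=O)[C:8]1=[C:1](C(F)(F)F)[N:2](C)[C:9](=[O:6])[C:7]1=O`, differs in one place: an ethoxycarbonyl group stands on C8.

What happens to these rings? The reaction as drawn is `CC(=O)N(C)[C:8]1=[C:1](C(F)(F)F)[N:2](C)[C:9](=[O:6])[C:7]1=O>>CC(=O)N(C)[C:8](/[C:1](C(F)(F)F)=[N:2]/C)=[C:7]=O.[C-:9]#[O+:6]`. N2-C9 breaks and C9-C7 breaks in the same step, C9 leaves with O6 as carbon monoxide, and an open chain remains. The varied group stands on C8, an atom that holds neither breaking bond. C8 is bonded to C7, one end of C9-C7, and the change therefore sits next to a reacting atom.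

What should the swap at C8 do? The forecaster reasoned that the nitrogen lone pair of the acetyl(methyl)amino group would push into the dione and stabilize the closed ring, but it mistook the conjugation: from C8 that lone pair can push onto C1, not into the ring's carbonyl groups. It reasoned that the same nitrogen would destabilize the forming ketene at its alpha carbon. The ester group was thought to gain little in the reactant and to stabilize the forming cumulene. The forecaster concluded that the ethoxycarbonyl member should have the lower barrier, and it guessed the size of the gap. Barriers are counted from the reactant at its lowest located minimum; unless something else is named they are given in electronic energy, in the gas phase, at ωB97M-V/def2-TZVP//B3LYP-D3(BJ)/def2-SVP. On the direction of the effect, the blind forecast that the ethoxycarbonyl member would have the lower barrier holds: the barrier in electronic energy above the reactant at its lowest located minimum at ωB97M-V/def2-TZVP//B3LYP-D3(BJ)/def2-SVP in the gas phase for the acetyl(methyl)amino member, 47.1 kcal/mol, is higher than that for the ethoxycarbonyl member, 41.1 kcal/mol. The blind forecast of 3.0 kcal/mol for the gap by which the ethoxycarbonyl member would lie below the other, both barriers taken in electronic energy above the reactant at its lowest located minimum at ωB97M-V/def2-TZVP//B3LYP-D3(BJ)/def2-SVP in the gas phase, came out 3.0 kcal/mol too small.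

How do the two members stand in the end? Between them, the barrier in electronic energy above the reactant at its lowest located minimum at ωB97M-V/def2-TZVP//B3LYP-D3(BJ)/def2-SVP in the gas phase of the ethoxycarbonyl member lies 6.0 kcal/mol below that of the acetyl(methyl)amino member.

What do the two transition states look like? They can be read through the breaking bonds, one at a time. Bond orders are Wiberg bond orders in the IAO basis, at B3LYP-D3(BJ)/def2-SVP. C7 stands beside C8, and the bond to ask about next is C9-C7. At C9-C7, the share of its change in bond order that C9-C7 has made at the transition state of the acetyl(methyl)amino member, 72%, is larger than that at the transition state of the ethoxycarbonyl member, 65%. N2 stands two bonds from C8, by way of C1. At N2-C9, the share of its change in bond order that N2-C9 has made at the transition state of the ethoxycarbonyl member, 73%, is smaller than that at the transition state of the acetyl(methyl)amino member, 79%. The mean share of their change in bond order that the two breaking bonds have made at the transition state of the acetyl(methyl)amino member, 76%, is larger than that at the transition state of the ethoxycarbonyl member, 69%. As for the place on the path, the transition state is late in both members.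

How evenly do the two bonds change? The synchronicity at the transition state of the acetyl(methyl)amino member, 0.96, and that at the transition state of the ethoxycarbonyl member, 0.94, are about the same.

Where does each step end? Each path ends in carbon monoxide and an open chain, `C/N=C(/C(=C=O)N(C)C(C)=O)C(F)(F)F` for the acetyl(methyl)amino member and `CCOC(=O)C(=C=O)/C(=N/C)C(F)(F)F` for the ethoxycarbonyl member. Between those ends and the rings, the reaction energy in electronic energy between the separate, relaxed molecules of the two sides at ωB97M-V/def2-TZVP//B3LYP-D3(BJ)/def2-SVP in the gas phase for the ethoxycarbonyl member, 24.4 kcal/mol, is lower than that for the acetyl(methyl)amino member, 30.1 kcal/mol.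

The two barriers also come from the geometry calculation itself, where the barrier in electronic energy above the reactant at its lowest located minimum at B3LYP-D3(BJ)/def2-SVP in the gas phase for the acetyl(methyl)amino member, 49.8 kcal/mol, is higher than that for the ethoxycarbonyl member, 43.3 kcal/mol.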